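I start with what is drawn. One partner is formaldehyde, `[O:5]=[CH2:9]`: C9 carries two hydrogens and a double bond to O5. The other is `C[CH2:3][N:7]([OH:2])[NH:4]O`. Here N7 bears three groups. One is an ethyl group, attached through the methylene carbon C3. One is a hydroxyl group, O2 with H2. The third is N4, which has a hydrogen and a hydroxyl group of its own. The products are `C[CH2:3][CH2:9][OH:5]` and `O[NH:4][N:7]=[O:2]`.

I list what must happen. C9-C3 forms. O5-H2 forms. C3-N7 breaks. H2-O2 breaks. N7-O2 rises to a double bond. C9-O5 drops to a single bond. I trace the atoms round: C9, O5, H2, O2, N7, C3, then C9 again. That makes a ring of six. N4 hangs on N7, outside that ring.

Now the guesswork from the structures alone. The forecaster reasoned that a saturated carbon would migrate reluctantly, since its partial bonds to two centres should be weak. It therefore expected the migrating carbon to set the height of the barrier. The forecaster thought that the light H2 would start toward O5 at the outset. That motion was expected to push electron density toward N7 and O2, and this should loosen C3-N7. The forecaster argued that C3 would close onto C9 only once released from N7, so C3-N7 should change before C9-C3. It pictured a carbon-carbon contact that would still be long at the saddle while the old bonds would be mostly gone, so it expected a late transition state. The forecaster concluded that the path would run in two stages over a single saddle, with hydrogen transfer expected to come before carbon transfer.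

I commit to conventions and then walk. On energies, what follows is electronic energy at B3LYP-D3(BJ)/def2-SVP in the gas phase wherever nothing else is named, with each barrier counted from the complex of the two partners. On bonding, charges are IAO charges and bond orders are Wiberg bond orders in the IAO basis.

I stand at the reactant end and look at the four bonds of the ring that form or break: at 1% of the stretch of the path in which the bonds change the electronic energy at B3LYP-D3(BJ)/def2-SVP in the gas phase is 31.0 kcal/mol above the complex of the two partners, with C9-C3 at 2.65 Å (bond order 0.04), O5-H2 at 1.77 Å (0.08), C3-N7 at 1.69 Å (0.87), H2-O2 at 0.97 Å (0.79).

Next question: how high is the top? For the saddle point the calculation has a barrier of 55.2 kcal/mol in electronic energy above the complex of the two partners at B3LYP-D3(BJ)/def2-SVP in the gas phase. On the same geometry, the second level has a barrier of 67.6 kcal/mol in electronic energy above the complex of the two partners at ωB97M-V/def2-TZVP//B3LYP-D3(BJ)/def2-SVP in the gas phase. The height: the blind forecast of 42.0 kcal/mol for the barrier in electronic energy above the complex of the two partners at B3LYP-D3(BJ)/def2-SVP in the gas phase lies 13.2 kcal/mol under the calculated value.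

Where on the stretch is that top? I find that the transition state lies at 56% of the stretch of the path in which the bonds change. The blind forecast that the transition state would be late does not hold: judged by how far the bond changes have come, the transition state is early.

Which bond moves when? For carbon against hydrogen, along the path C3-N7 changes before O5-H2. The forecast that hydrogen transfer would come first does not hold. For the two bonds to H2, along the path O5-H2 and H2-O2 change together. As to the two bonds at C3, the blind forecast that C3-N7 would change before C9-C3 along the path stays open: the calculation does not settle it.

What of the outline of the path as a whole? The forecast that the path would run in two stages does not hold: the path runs in one stage.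

I finish at the product end and check the same four bonds once more: at 98% of the stretch of the path in which the bonds change the electronic energy at B3LYP-D3(BJ)/def2-SVP in the gas phase is 16.6 kcal/mol above the complex of the two partners, with C9-C3 at 1.82 Å (bond order 0.93), O5-H2 at 0.98 Å (0.76), C3-N7 at 2.48 Å (0.03), H2-O2 at 1.67 Å (0.11).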